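`CO[C:7](=[CH2:2])[O:4][CH2:9]/[CH:8]=[CH:6]/F`

Start with the bonds. C2-C6 forms. O4-C9 breaks. Those are the two that are made and lost outright, and I write the whole step as `CO[C:7](=[CH2:2])[O:4][CH2:9]/[CH:8]=[CH:6]/F>>CO[C:7]([CH2:2][C@H:6](F)[CH:8]=[CH2:9])=[O:4]`.

Now the rest of the skeleton. In the reactant `[CH2:2]=[C:7](OC)[O:4][CH2:9]/[CH:8]=[CH:6]/F` the atom C7 carries a methoxy group, the methylene C2 and the oxygen O4. O4 is joined to C9, C9 to C8, C8 to C6, and C6 bears the fluorine. I follow the chain round: C2, C7, O4, C9, C8, C6. Six atoms, and the ends are C2 and C6. C2-C7 drops to a single bond. C7-O4 rises to a double bond, so the product `[CH2:9]=[CH:8][C@@H:6](F)[CH2:2][C:7](=[O:4])OC` holds a methyl ester. C8-C6 drops to a single bond. C9-C8 rises to a double bond, which leaves a vinyl group on the fluorine-bearing carbon C6.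

At the saddle point the reacting atoms form a ring of six atoms, and its shape is a chair. I commit to that and move on.

How high is the barrier? And how far does the number differ from one level to the next, when the structures are kept as they were optimised? I need a convention before any energy: what follows is electronic energy at B3LYP-D3(BJ)/def2-SVP in the gas phase wherever nothing else is named, with each barrier counted from the reactant at its lowest located minimum.

On its own structures the step has a 19.9 kcal/mol barrier in electronic energy above the reactant at its lowest located minimum at B3LYP-D3(BJ)/def2-SVP in the gas phase. The other side of the step lies at a -36.0 kcal/mol reaction energy in electronic energy between the separate, relaxed molecules of the two sides at B3LYP-D3(BJ)/def2-SVP in the gas phase.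

Now the single points, one name after another. I begin with the closest relative in name: set against B3LYP-D3(BJ)/def2-SVP, B3LYP/6-31G(d)//B3LYP-D3(BJ)/def2-SVP moves the barrier, counted from the reactant at its lowest located minimum, by 0.2 kcal/mol, which counts as about the same, both in electronic energy in the gas phase. Its reaction energy comes out as a -37.5 kcal/mol reaction energy in electronic energy between the separate, relaxed molecules of the two sides at B3LYP/6-31G(d)//B3LYP-D3(BJ)/def2-SVP in the gas phase.

Same basis set, next name: set against B3LYP-D3(BJ)/def2-SVP, M06-2X/6-31G(d)//B3LYP-D3(BJ)/def2-SVP raises the barrier, counted from the reactant at its lowest located minimum, by 4.8 kcal/mol, both in electronic energy in the gas phase. Next, set against B3LYP-D3(BJ)/def2-SVP, ωB97X-D/def2-SVP//B3LYP-D3(BJ)/def2-SVP raises the barrier, counted from the reactant at its lowest located minimum, by 6.0 kcal/mol, both in electronic energy in the gas phase.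

Then the two triple-zeta levels. For one of them, set against B3LYP-D3(BJ)/def2-SVP, PBE0-D3(BJ)/def2-TZVP//B3LYP-D3(BJ)/def2-SVP raises the barrier, counted from the reactant at its lowest located minimum, by 1.5 kcal/mol, both in electronic energy in the gas phase. For the other, set against B3LYP-D3(BJ)/def2-SVP, ωB97M-V/def2-TZVP//B3LYP-D3(BJ)/def2-SVP raises the barrier, counted from the reactant at its lowest located minimum, by 4.8 kcal/mol, both in electronic energy in the gas phase.

What does the full row of barriers look like side by side? I set it down once: with the saddle point and the minima on both sides kept as optimised at B3LYP-D3(BJ)/def2-SVP, the barrier in electronic energy above the reactant at its lowest located minimum in the gas phase comes to 19.9 kcal/mol at B3LYP-D3(BJ)/def2-SVP, 20.1 kcal/mol at B3LYP/6-31G(d), 24.7 kcal/mol at M06-2X/6-31G(d), 21.4 kcal/mol at PBE0-D3(BJ)/def2-TZVP, 24.7 kcal/mol at ωB97M-V/def2-TZVP and 25.9 kcal/mol at ωB97X-D/def2-SVP.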